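Reading the drawing, the reacting atoms sit in a five-membered carbon ring with a dimethylboryl group on it. The cyclopropyl member is written `C[B:3](C)[C@H:2]1[CH:5]=[CH:1][CH:4]=[C:9]1C1CC1>>C[B:3](C)[C@@H:5]1[CH:2]=[C:9](C2CC2)[CH:4]=[CH:1]1`. Boron, B3, sits on C2, the one saturated ring carbon, which also carries a hydrogen. C2 has two ring neighbours, C5 and C9. C5 carries a hydrogen, and C9 carries the cyclopropyl group. The second member, `C[B:3](C)[C@H:2]1[CH:5]=[CH:1][CH:4]=[C:9]1c1cccc(C#N)c1`, has a 3-cyanophenyl group on C9 and is the same in every other respect.

Comparing the two sides of the drawing, B3-C5 forms and B3-C2 breaks. C2-C9 and C1-C4 rise to double bonds, while C5-C1 and C4-C9 drop to single bonds. Neither group sits on an atom that makes or loses a bond to boron. The changed group stands on C9, right next to C2, the carbon that gives boron up. What does that change of group do to the barrier of the shift?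

The forecaster reasoned that boron would bridge C2 and C5 at the transition state and that the five ring carbons would share some negative charge. It reasoned that a group able to take up that charge should lower the barrier. The forecaster argued that the 3-cyanophenyl group would do this through its aryl ring and its cyano group. The forecaster judged that the cyclopropyl group would offer no such help and might hinder slightly. The forecaster expected the 3-cyanophenyl member to have the lower barrier, and it guessed a definite gap between the two members.

Barriers are counted from the reactant at its lowest located minimum; unless something else is named they are given in electronic energy, in the gas phase, at ωB97M-V/def2-TZVP//B3LYP-D3(BJ)/def2-SVP. As to the direction of the effect, the blind forecast that the 3-cyanophenyl member would have the lower barrier does not hold: the barrier in electronic energy above the reactant at its lowest located minimum at ωB97M-V/def2-TZVP//B3LYP-D3(BJ)/def2-SVP in the gas phase for the cyclopropyl member, 3.0 kcal/mol, is lower than that for the 3-cyanophenyl member, 4.1 kcal/mol. The blind forecast of 1.5 kcal/mol for the gap by which the 3-cyanophenyl member would lie below the other, both barriers taken in electronic energy above the reactant at its lowest located minimum at ωB97M-V/def2-TZVP//B3LYP-D3(BJ)/def2-SVP in the gas phase, came out 2.6 kcal/mol too large. Read from one member to the other, the barrier in electronic energy above the reactant at its lowest located minimum at ωB97M-V/def2-TZVP//B3LYP-D3(BJ)/def2-SVP in the gas phase of the 3-cyanophenyl member lies 1.1 kcal/mol above that of the cyclopropyl member.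

Now for the transition state of each member. The changed group stands beside C2, and the bond to look at there is B3-C2, with its partner B3-C5. B3-C2 at the transition state of the cyclopropyl member, 1.79 Å, is longer than B3-C5, 1.75 Å. On the same pair of bonds, B3-C5 at the transition state of the 3-cyanophenyl member, 1.76 Å, is shorter than B3-C2, 1.81 Å. Bond orders are Wiberg bond orders in the IAO basis and charges are IAO charges, at B3LYP-D3(BJ)/def2-SVP. Setting the two members side by side, the two members are about the same in the B3-C5 distance, the B3-C2 distance, the charge on B3, the charge on C2 and the charge on C5, all at the transition state. For the place of the saddle point along the path, the transition state is central in both members.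

The shift ends at `CB(C)[C@H]1C=CC(C2CC2)=C1` for the cyclopropyl member and at `CB(C)[C@H]1C=CC(c2cccc(C#N)c2)=C1` for the other. At that end of the step, the reaction energy in electronic energy between the separate, relaxed molecules of the two sides at ωB97M-V/def2-TZVP//B3LYP-D3(BJ)/def2-SVP in the gas phase for the cyclopropyl member, 0.7 kcal/mol, and that for the 3-cyanophenyl member, 1.7 kcal/mol, are about the same. One last look at the barriers: the barrier in electronic energy above the reactant at its lowest located minimum at B3LYP-D3(BJ)/def2-SVP in the gas phase for the 3-cyanophenyl member, 5.3 kcal/mol, is higher than that for the cyclopropyl member, 3.6 kcal/mol.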